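`C[N+:5](C)([CH2-:1])[CH2:8][CH2:2]C(F)(F)F`

Question: which bonds change in the step drawn below, and what does the calculation give for its barrier?

Nitrogen N5 of the ylide `C[N+:5](C)([CH2-:1])[CH2:8][CH2:2]C(F)(F)F` bears a formal positive charge and four carbons: two methyl groups, the methylene C1 with its formal negative charge, and the methylene C8. C8 is joined to C2, and C2 carries the trifluoromethyl group, the hydrogen H2 and one further hydrogen. The reaction as drawn is `C[N+:5](C)([CH2-:1])[CH2:8][CH2:2]C(F)(F)F>>C[N:5](C)[CH3:1].FC(F)(F)[CH:2]=[CH2:8]`. The step drawn here, read from left to right, is an alpha',beta elimination of a free ammonium ylide over five centres, the ylide carbon taking the beta hydrogen, giving an alkene and a tertiary amine.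

Along the chain, C1 is linked to C2 through N5 and C8. H2 passes from C2 to C1: the H2-C2 bond breaks and the H2-C1 bond forms. With H2 as its third hydrogen, C1 is a methyl group in the tertiary amine `C[N:5](C)[CH3:1]`, where N5 is neutral and carries three methyl groups. The C8-N5 bond breaks as well, and C2-C8 rises to a double bond. In the alkene `[CH2:8]=[CH:2]C(F)(F)F`, C8 is the methylene end, and C2 bears the trifluoromethyl group and one hydrogen.

Every structure stays as optimised in the gas phase; a solvent model changes the energy alone; each barrier stands above the reactant at its lowest located minimum; all barriers rest on electronic energies from B3LYP-D3(BJ)/def2-SVP. For this step a barrier of 2.4 kcal/mol in the gas phase stands beside one of 5.2 kcal/mol in a conductor-like polarizable continuum model of toluene; the shift with the change of medium is +2.8 kcal/mol. With 35 steps of this class counted, the same change of medium shifts the barrier by +3.4 kcal/mol in the median, and by +2.4 kcal/mol to +4.3 kcal/mol in eight of ten; this step belongs to those counted and lies within that span. When a further step of the class is taken up, add 3.4 kcal/mol to its barrier in the gas phase to estimate the one in the conductor-like model of toluene, the margin being 1.0 kcal/mol, the farthest that the span runs from its median; the margin speaks of the shift alone and leaves open whether the continuum model is right. Worked through for this step, 2.4 kcal/mol plus 3.4 kcal/mol equals 5.8 kcal/mol, beside 5.2 kcal/mol computed in the conductor-like model of toluene, a distance of 0.6 kcal/mol, inside the margin; with nothing added the gap would be 2.8 kcal/mol.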